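In `[BH3-:9][NH3+:6].Cc1ccc(/[CH:7]=[N:5]/C)cc1>>[BH2:9][NH2:6].Cc1ccc([CH2:7][NH:5]C)cc1`, which bonds change, and what does the calculation say about the barrier of this step?

H6-N5 and H9-C7 have to be made, and H6-N6 and B9-H9 have to be broken. As drawn, from left to right, this step is a transfer of two hydrogens from an amine borane to an imine. One molecule is the amine borane: B9 carries three hydrogens, H9 among them, and N6 carries three hydrogens, H6 among them. B9-N6 joins the two atoms, with a formal negative charge on B9 and a formal positive charge on N6. The other molecule is an imine. Its C7 bears one hydrogen and a benzene ring with a methyl group para to C7, and its N5 bears a methyl group. C7-N5 is drawn as a double bond. H6 passes from N6 to N5, and H9 passes from B9 to C7. C7-N5 drops to a single bond, and the imine becomes a secondary amine in which C7 carries two hydrogens and N5 carries the former H6 beside its methyl group. B9 and N6 end with two hydrogens each, and both formal charges are gone.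

No structure was relaxed in a solvent model: each such model acts on the gas-phase geometries as they are; every barrier here is an electronic energy at B3LYP-D3(BJ)/def2-SVP; a barrier is counted from the separated molecules. In the gas phase this step's barrier is 7.0 kcal/mol; in a conductor-like polarizable continuum model of acetonitrile it is 16.4 kcal/mol, a shift of +9.4 kcal/mol with the change of medium. Looking at all 117 counted steps of this class, the median of the shifts is +9.4 kcal/mol, and +6.9 kcal/mol to +11.1 kcal/mol is the span of eight in ten; this step belongs to those counted and lies within that span. With a further step of the class in view, add 9.4 kcal/mol to the value in the gas phase, and the result estimates that step's barrier in the conductor-like model of acetonitrile, in most cases within 2.5 kcal/mol, the farthest that the span runs from its median; that margin is on the change of medium alone. For the step at hand, 7.0 kcal/mol plus 9.4 kcal/mol gives 16.4 kcal/mol, the very value computed in the conductor-like model of acetonitrile, to the tenth; with nothing added the gap would be 9.4 kcal/mol.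

How often such an estimate holds was counted on some computed cases of the class; for further cases it may hold less often.

This step's gas-phase barrier is better taken from ωB97M-V/def2-TZVP, which on the same geometries gives 14.0 kcal/mol.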